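`N#CC[C@@H:2]1[CH2:7][C@H:3]2[CH:10]=[CH:1][C@@H:11]1[CH:8]=[CH:9]2>>N#CC[CH:2]=[CH2:7].[cH:3]1[cH:10][cH:1][cH:11][cH:8][cH:9]1`

`O=C(C(F)(F)F)[C@@H:2]1[CH2:7][C@@H:3]2[CH:10]=[CH:1][C@H:11]1[CH:8]=[CH:9]2>>O=C(C(F)(F)F)[CH:2]=[CH2:7].[cH:3]1[cH:10][cH:1][cH:11][cH:8][cH:9]1`

Read from left to right, both reactions drawn here are of one class: each is a retro-Diels-Alder loss of an alkene from a bicyclooctadiene to an arene.

The single change between the two structures is the group on C2. The cyanomethyl member has a methylene there that carries a cyano group; the trifluoroacetyl member has a carbonyl carbon there, bonded in turn to a trifluoromethyl group. The rest of the drawing is the same in both. Each molecule is a frame of eight ring carbons: two bridgehead carbons, C3 and C11, are linked by three bridges of two carbons each. One bridge runs through C7 and C2 and is saturated. The other two, through C10 and C1 and through C9 and C8, each hold a carbon-carbon double bond. In both reactions C3-C7 and C11-C2 break, and no new connection between atoms forms. C2-C7 rises to a double bond. C3, C10, C1, C11, C8 and C9 stay in their six-membered ring, which becomes benzene. The changed group stands directly on C2, an atom that gives up its bond to C11, and it stays there, on one end of the new double bond. The cyanomethyl member gives allyl cyanide, the trifluoroacetyl member a vinyl ketone with the trifluoromethyl group on its carbonyl carbon. Benzene is the second product of each.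

Electronic energy and the level B3LYP-D3(BJ)/def2-SVP apply to every barrier here; for either member a barrier is the height above the reactant at its lowest located minimum; each structure is the one optimised in the gas phase, with the solvent model added by a single-point calculation; no lower barrier is named where the two lie within 1.0 kcal/mol.

For the cyanomethyl member the barrier in the gas phase is 28.6 kcal/mol, for the trifluoroacetyl member it is 18.2 kcal/mol; between the two lies a gap of 10.4 kcal/mol, the trifluoroacetyl member being the lower.

In a conductor-like polarizable continuum model of acetonitrile the calculation gives 28.5 kcal/mol for the cyanomethyl member and 16.2 kcal/mol for the trifluoroacetyl member: the trifluoroacetyl member has the lower barrier, by 12.3 kcal/mol.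

From the gas phase to the conductor-like model of acetonitrile the cyanomethyl member's barrier moves by -0.1 kcal/mol and the trifluoroacetyl member's by -2.0 kcal/mol; the trifluoroacetyl member's barrier less the cyanomethyl member's makes a gap of -10.4 kcal/mol before the change and of -12.3 kcal/mol after, a move of 1.9 kcal/mol.

Among 130 counted pairs that 110 reactions of the class form, by size, the median move is 0.6 kcal/mol for a barrier and 0.3 kcal/mol for a gap, and eight gaps of ten move by 0.8 kcal/mol or less; of the 61 pairs with a called gap in the gas phase the order is the same in the conductor-like model of acetonitrile for 59, the other way round for none and too close to call for 2; this pair is among those counted.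

When a further pair of the class is taken up, the estimate of the gap in the conductor-like model of acetonitrile is the gap in the gas phase, to within 0.8 kcal/mol in eight cases of ten; a barrier by itself moves by 0.6 kcal/mol in the median, at least twice as far as a gap (0.3 kcal/mol); the 0.8 kcal/mol comes from the spread of the gaps' moves and says nothing of the error of the continuum model.

This pair's own move of the gap, 1.9 kcal/mol, lies beyond the 0.8 kcal/mol that covers eight cases of ten; the order of the two holds, with the trifluoroacetyl member the lower in the gas phase as in the conductor-like model of acetonitrile.

How often such an estimate holds was counted on some computed cases of the class; for further cases it may hold less often.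

On the same geometries the more reliable ωB97M-V/def2-TZVP gives gas-phase barriers of 35.6 kcal/mol for the cyanomethyl member and 26.8 kcal/mol for the trifluoroacetyl member.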